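A: Start with what is drawn. The reactant is `[H]/[N:6]=[C:5](\N)[C:3](=O)[O:1][CH3:8]`. A methyl ester and an amidine unit sit side by side: C3 carries a carbonyl oxygen and the ester oxygen O1, and O1 carries the methyl carbon C8. The neighbour C5 carries an amino group and is doubly bonded to N6, which bears one hydrogen.

B: And the product?

A: The product is `[CH3:8]/[NH+:6]=[C:5](/N)[C:3](=[O:1])[O-]`. The methyl group now sits on N6, which is drawn with a positive charge, and C3 is drawn as a carboxylate. C8-N6 forms and C8-O1 breaks. The labelled reaction is `[H]/[N:6]=[C:5](\N)[C:3](=O)[O:1][CH3:8]>>N/[C:5](=[NH+:6]/[CH3:8])[C:3]([O-])=[O:1]`.

B: The methyl carbon moves within one molecule, from oxygen to nitrogen. What would one expect from that?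

A: The forecaster reasoned that N6 could not reach C8 from the collinear backside direction of a clean substitution. It reasoned that a saturated carbon with two strong bonds was being handed over, so the climb should be high. The forecaster thought that the nucleophilic nitrogen and the delocalised carboxylate should help somewhat.

B: And the position of the saddle point?

A: The forecaster argued that the separated charges of the product would place it above the reactant, so the transition state should come late. It expected the two bonds to change together through a single saddle, with no second phase.

B: Then follow the path. Conventions, please.

A: For the energies, the level is B3LYP-D3(BJ)/def2-SVP in the gas phase and the energies are given in electronic energy, unless something else is named; a barrier is counted from the minimum at the reactant end of the path. For the bonds, by bond order is meant the Wiberg bond order in the IAO basis.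

B: Where does the methyl carbon stand on the way up?

A: Look at C8 between its two heteroatoms: 25% into the stretch of the path in which the bonds change, the electronic energy at B3LYP-D3(BJ)/def2-SVP in the gas phase stands at 39.8 kcal/mol above the minimum at the reactant end of the path; C8-N6 is 2.31 Å long (bond order 0.11), C8-O1 is 1.85 Å long (0.72).

B: How high is the top?

A: The calculation finds a 50.9 kcal/mol barrier in electronic energy above the minimum at the reactant end of the path at B3LYP-D3(BJ)/def2-SVP in the gas phase. Beside it stands a 53.4 kcal/mol barrier in electronic energy above the minimum at the reactant end of the path at ωB97M-V/def2-TZVP//B3LYP-D3(BJ)/def2-SVP in the gas phase.

B: How does that compare with the estimate?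

A: On the height, the blind forecast of 45.0 kcal/mol for the barrier in electronic energy above the minimum at the reactant end of the path at B3LYP-D3(BJ)/def2-SVP in the gas phase came out 5.9 kcal/mol too low.

B: Where along the bond changes does the saddle point lie?

A: In the calculation the transition state lies at 47% of the stretch of the path in which the bonds change. The blind forecast that the transition state would be late does not hold: judged by how far the bond changes have come, the transition state is central.

B: What about the sequence of the two bonds at C8?

A: For the breaking bond, C8-O1 reaches half of its change at 46% of the stretch of the path in which the bonds change. For the forming bond, C8-N6 reaches half of its change at 54% of that stretch. As to their sequence, the blind forecast that the two bonds would change together along the path has the numbers leaning against it: they put the breaking bond C8-O1 ahead, though not by enough on every measure for a firm call.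

B: Is there any second phase beyond the saddle?

A: The forecast that the path would run in one stage holds: along the path the bonds change in one stage.

B: Then show me the methyl group near the product end, with the same two distances.

A: There the methyl carbon sits at nitrogen: 98% into the stretch of the path in which the bonds change, the electronic energy at B3LYP-D3(BJ)/def2-SVP in the gas phase stands at 11.1 kcal/mol above the minimum at the reactant end of the path; C8-N6 is 1.65 Å long (bond order 0.90), C8-O1 is 2.32 Å long (0.04).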